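What could a forecaster see here, and what not? It had the two structures, the bonds that change, the level and the medium. It had no energy, no distance and no bond order from the calculation. The step as drawn is `C/[N:9]=[CH:7]/[CH:5]=[C:8](/c1ccccn1)[CH3:1]>>C[NH:9]/[CH:7]=[CH:5]\[C:8](c1ccccn1)=[CH2:1]`. The step drawn here, read from left to right, is a [1,5] sigmatropic shift of hydrogen from a methyl group, cis to the imine carbon and facing the lone pair of nitrogen, to the nitrogen of a 1-azadiene, giving a dienamine.

What do the structures themselves settle? C1 is a methyl carbon on C8, and C8 also bears the pyridine ring. From C8 a chain runs through C5 and C7 to N9, which carries a methyl group of its own. H1 sits on C1 in the reactant and on N9 in the product, so H1-C1 breaks and H1-N9 forms. C1-C8 and C5-C7 rise to double bonds, while C8-C5 and C7-N9 drop to single bonds. What the drawing leaves open is the height of the barrier, the distances at the transition state and the look of that transition state.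

The forecaster reasoned that the cost would lie in a hydrogen shared between C1 and N9 and in a chain brought round to let them reach it. The forecaster thought that the nitrogen end would ease that cost, because its lone pair should take up a proton-like hydrogen better than a carbon end could. It reasoned that the pyridine ring on C8 should help through conjugation. The forecaster judged that these two features would bring the barrier below that of an all-carbon chain. The transition state was expected to be central, with H1 close to midway between C1 and N9. The forecaster reasoned that H1-C1 would be the longer of the two distances, since nitrogen-hydrogen bonds should be shorter by nature.

What has to be known now is the height of the step, and a height needs a stated zero. What follows is electronic energy at PBE0-D3(BJ)/def2-TZVP on geometries from B3LYP-D3(BJ)/def2-SVP in the gas phase, with each barrier counted from the reactant at its lowest located minimum, wherever nothing else is named. For this climb the calculation arrives at a barrier that comes to 26.9 kcal/mol above the reactant at its lowest located minimum, in electronic energy at PBE0-D3(BJ)/def2-TZVP//B3LYP-D3(BJ)/def2-SVP in the gas phase. The blind forecast of 32.0 kcal/mol for the barrier in electronic energy above the reactant at its lowest located minimum at PBE0-D3(BJ)/def2-TZVP//B3LYP-D3(BJ)/def2-SVP in the gas phase was 5.1 kcal/mol too high. A barrier leaves the far end of the step open, and that end needs its own figure. Here the calculation returns a reaction energy that comes to 5.1 kcal/mol between the reactant and the product, each at its lowest located minimum, in electronic energy at PBE0-D3(BJ)/def2-TZVP//B3LYP-D3(BJ)/def2-SVP in the gas phase.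

Where, then, does H1 stand at the saddle point? A stretch can be judged only against its starting value. The optimised structure has an H1-C1 distance of 1.09 Å at the reactant end of the path. Stretched, that bond comes to an H1-C1 distance of 1.41 Å at the transition state. The forecast of 1.40 Å for H1-C1 was 0.01 Å too short, which counts as a hit. The same question applies on the nitrogen side. There the yardstick is the finished bond, with an H1-N9 distance of 1.02 Å at the product end of the path. The forming bond shows an H1-N9 distance of 1.30 Å at the transition state. The forecast of 1.35 Å for H1-N9 was 0.05 Å too long, which counts as a hit.

Distances are one measure, and the amount of bonding is another. Which atoms hold H1, and how strongly? The charges are IAO charges and the bond orders are of Wiberg's kind, in the IAO basis, at B3LYP-D3(BJ)/def2-SVP. The two bonds to the moving hydrogen carry a bond order of 0.43 for H1-C1 at the transition state and a bond order of 0.46 for H1-N9. What of the chain? Two of its bonds carry a bond order of 1.30 for C1-C8 and a bond order of 1.35 for C5-C7. The remaining two carry a bond order of 1.43 for C8-C5 and a bond order of 1.53 for C7-N9.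

How far has each bond to the hydrogen come? H1-C1 stands at 54% of its change in bond order, and H1-N9 stands at 50% of its change in bond order. Set side by side, H1-C1 and H1-N9 are about equally far along at the transition state. On average the two forming and breaking bonds stand at 52% of their change in bond order at the transition state. The balance between the two bonds is a synchronicity of 0.96 at the transition state. Does the path pause anywhere on the way? The path runs in one stage. As to where the saddle point stands, the blind forecast that the transition state would be central holds: the transition state is central.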